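`C[B:2](C)[O:6][CH:1]=[CH2:7].FC[CH:8]=[O:4]`

Two methyl groups sit on the boron atom B2 of `C[B:2](C)[O:6][CH:1]=[CH2:7]`, and O6 links that boron to C1, the inner carbon of a carbon-carbon double bond whose outer end is the methylene carbon C7. A fluoromethyl group sits on the carbonyl carbon C8 of the aldehyde `FC[CH:8]=[O:4]`, whose carbonyl oxygen is O4. The product side holds one molecule, `C[B:2](C)[O:4][C@@H:8](CF)[CH2:7][CH:1]=[O:6]`.

The step drawn here, read from left to right, is an aldol addition of a boron enolate to an aldehyde over a ring of six in which boron passes from the enolate's oxygen to the aldehyde's.

Which bonds are new on the product side? Two bonds form. C7-C8 forms between the methylene end of the enolate and the carbonyl carbon of the aldehyde. B2-O4 forms between boron and the oxygen of that carbonyl group.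

Which bond is gone? O6-B2 breaks, and this is the one bond that is lost outright: the enolate's oxygen parts from boron.

What happens to the bonds that join the same atoms on both sides? C1-O6 rises to a double bond. C7-C1 drops to a single bond, and O4-C8 drops to a single bond.

What stands at the reacting atoms in the product? C1 is now the carbonyl carbon of an aldehyde group, and C7 is a methylene carbon between that group and C8. C8 is a stereocentre, drawn with one configuration, and it carries the fluoromethyl group. O4 carries the dimethylboron unit.

The class is one in which two molecules become one; everything here is at B3LYP-D3(BJ)/def2-SVP in the gas phase, the geometries and harmonic frequencies too; both reaction energies are differences between the separate, relaxed molecules of the two sides, product side less reactant side.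

A correction of +3.8 kcal/mol leads from this step's reaction energy of -32.3 kcal/mol in electronic energy to -28.5 kcal/mol with zero-point energy.

Joining two molecules into one turns part of their free motion into vibrations; each vibration holds zero-point energy even at absolute zero, and the product side carries more of that energy.

Taking every class together, over 22,029 computed steps in which two molecules become one, none larger than 28 non-hydrogen atoms, the corrections have their median at +4.5 kcal/mol; +3.4 kcal/mol to +5.6 kcal/mol holds four in five; for a similar step of a class not counted here: add 4.5 kcal/mol to its electronic reaction energy; margin 1.1 kcal/mol. That margin comes from the classes counted, most of them cycloadditions, and holds less often outside them.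

Among 54 counted steps of this class the median correction is +4.2 kcal/mol; +3.5 kcal/mol to +4.8 kcal/mol holds four in five; the step told here stands inside that range.

For a further step of the class: add 4.2 kcal/mol to its electronic reaction energy to obtain the one with zero-point energy; margin 0.7 kcal/mol, that range's farthest reach from its median; it is the correction's spread that the margin measures: how accurate the reaction energy is at this level is another matter.

For this step the coarser estimate is -27.8 kcal/mol, the computed value -28.5 kcal/mol: 0.7 kcal/mol away, inside the coarser rule's margin of 1.1 kcal/mol.

With the class known, -32.3 kcal/mol plus 4.2 kcal/mol comes to -28.1 kcal/mol, which leaves 0.4 kcal/mol to the computed -28.5 kcal/mol, inside the class's margin of 0.7 kcal/mol; on this step the class's rule is the closer of the two.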